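The groups on the reacting atoms can be read straight off the drawing: `COc1cc[c:8]([O:7]/[C:5](C)=[N:9]/C)cc1>>COc1cc[c:8]([N:9](C)[C:5](C)=[O:7])cc1`. The step drawn here, read from left to right, is a Chapman rearrangement.

The reactant, `C/[N:9]=[C:5](\C)[O:7][c:8]1ccc(OC)cc1`, is an imidate. C5 carries a methyl group, a double bond to N9 and a single bond to O7. N9 carries a methyl group of its own. O7 links C5 to C8, and C8 is a carbon of a benzene ring. That ring has one further substituent, a methoxy group, in the para position to C8. The methoxy group takes no part in the bond changes as drawn, and the methyl groups on C5 and N9 stay on the atoms that carry them in the reactant. The reacting atoms are therefore four: C5, O7, C8 and N9, strung in a chain with C8 at one end and N9 at the other.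

At C8 one bond is exchanged for another: C8-O7 breaks, and C8-N9 forms. Between the other atoms the double bond changes place: O7-C5 rises to a double bond, and C5-N9 drops to a single bond. No atom is gained or lost, so reactant and product are isomers. The product, `COc1cc[c:8]([N:9](C)[C:5](C)=[O:7])cc1`, is an amide: C5 now bears O7 as its carbonyl oxygen, along with its methyl group and N9, and N9 bears C5, its methyl group and the methoxy-substituted ring.

On geometries from B3LYP-D3(BJ)/def2-SVP throughout: electronic energies in the gas phase, with barriers from the reactant at its lowest located minimum. This step's barrier reads 43.3 kcal/mol at B3LYP-D3(BJ)/def2-SVP and 42.8 kcal/mol at B3LYP-D3(BJ)/def2-TZVP, a move by -0.5 kcal/mol. The 117 steps of its class computed alike show -0.5 kcal/mol in the median for that change, eight of ten between -1.8 kcal/mol and +0.1 kcal/mol: this step lies inside that span. The class's median move, -0.5 kcal/mol, is small: what counts on a next step of this class computed alike is the allowance: the barrier at B3LYP-D3(BJ)/def2-SVP with the median added came within 1.3 kcal/mol of the barrier at B3LYP-D3(BJ)/def2-TZVP in eight of ten or more of these steps. For this step too the sum came within the allowance: 42.8 kcal/mol, 0.0 kcal/mol from its barrier at B3LYP-D3(BJ)/def2-TZVP; without the median added the miss is 0.5 kcal/mol; this step is itself among the 117 steps counted.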